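Two small molecules meet in this step. In `[CH:4]#[N+:5][NH-:2]` a three-atom unit runs from C4 through N5 to N2: C4 carries one hydrogen and is triply bonded to N5, N5 bears the formal positive charge, and N2 carries one hydrogen and the formal negative charge. In `C[C:7]#[C:8]c1cccc(C#N)c1` the triple bond joins C7 and C8. C7 carries a methyl group, and C8 carries a benzene ring with a cyano group in the meta position.

The reaction as drawn is `[CH:4]#[N+:5][NH-:2].C[C:7]#[C:8]c1cccc(C#N)c1>>C[c:7]1[nH:2][n:5][cH:4][c:8]1-c1cccc(C#N)c1`. As drawn, from left to right, this step is a 1,3-dipolar cycloaddition of a nitrile imine to an alkyne. Two bonds form: C4-C8 and N2-C7. N5 stands between C4 and N2 and takes part in neither new bond, and the cyano group is drawn alike on both sides. C4-N5 and C8-C7 are triple bonds on the left of the drawing and ring bonds on the right. The product holds a ring of five atoms, and read round that ring the atoms run C7, N2, N5, C4, C8. In it the methyl group stands on C7, next to N2 with its hydrogen, and the benzene ring stands on C8, next to C4.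

The path can now be followed from the reactant end. Unless the sentence names something else, read every energy as electronic energy at B3LYP-D3(BJ)/def2-SVP in the gas phase and every barrier as measured from the complex of the two partners. Bond orders are Wiberg bond orders in the IAO basis and charges are IAO charges. The atoms to watch are the two pairs that must bond, C4 with C8 and N2 with C7. 2% into the stretch of the path in which the bonds change, the electronic energy at B3LYP-D3(BJ)/def2-SVP in the gas phase stands at 10.1 kcal/mol above the complex of the two partners; C4-C8 is 2.60 Å long (bond order 0.07), N2-C7 is 2.60 Å long (0.07). The path has a single stage.

How high is the transition state? The computed climb comes out as a barrier of 13.4 kcal/mol above the complex of the two partners, in electronic energy at B3LYP-D3(BJ)/def2-SVP in the gas phase. Beside it stands a barrier of 14.5 kcal/mol above the complex of the two partners, in electronic energy at ωB97M-V/def2-TZVP//B3LYP-D3(BJ)/def2-SVP in the gas phase.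

Where does the transition state lie on the path? 22% of the stretch of the path in which the bonds change lies before the transition state. How far have the bond changes come at that point? Judged by how far the bond changes have come at the transition state, 17% on average (under 40% early, over 60% late), the transition state is early; the per cent of the stretch says where it lies on the way, which is another measure.

The bonds to look at here are C4-C8 and N2-C7. 98% into the stretch of the path in which the bonds change, the electronic energy at B3LYP-D3(BJ)/def2-SVP in the gas phase stands at 81.9 kcal/mol below the complex of the two partners; C4-C8 is 1.47 Å long (bond order 1.22), N2-C7 is 1.47 Å long (1.17). At 98% of that stretch the path is not yet at its end: the energy there lies 19.5 kcal/mol above the minimum at the product end of the path. The calculation gives a reaction energy of -101.4 kcal/mol between the minima at the two ends of the path, in electronic energy at B3LYP-D3(BJ)/def2-SVP in the gas phase.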